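The reactant `[CH2:1]=[CH:8]/[CH:4]=[CH:2]/COC[C:7](=[CH2:3])NC(=O)OC` is a chain with an unsaturated group at each end. C7 bears the nitrogen of a carbamate group and a methylene of the tether, and its double bond C3-C7 ends in the terminal carbon C3. At the far end, C2 bears the other tether methylene and belongs to the conjugated double bonds C4-C2 and C1-C8. An ether oxygen stands between the two methylenes, so three atoms link C2 and C7. Two bonds form, C1-C3 and C2-C7, and C8-C4 rises to a double bond, while C1-C8, C4-C2 and C3-C7 drop to single bonds. The product `COC(=O)N[C@@]12CCC=C[C@@H]1COC2` is a six-membered ring fused to a five-membered ring that holds the oxygen, and the nitrogen now sits on a quaternary carbon. The saddle point discussed here has the cis shape.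

The step drawn here, read from left to right, is an intramolecular Diels-Alder reaction.

From these structures the forecaster reasoned that the pairing was mismatched for a normal-demand cycloaddition. It expected a weak frontier orbital interaction between an unactivated diene and a dienophile with a donating nitrogen and no acceptor. The barrier should therefore sit above that of an acceptor-activated case. Building the quaternary carbon should add a further cost, and the nitrogen should lose some conjugation as C7 pyramidalizes. The flexible ether tether should add only a small cost. For the overall balance, the forecaster reasoned that trading three pi bonds for two sigma bonds and one new pi bond should release much energy. The bicycle, the quaternary carbon and the lost conjugation should take back part of that gain, and the reaction energy should still stay negative.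

For the numbers that follow, barriers are counted from the reactant at its lowest located minimum; unless something else is named they are given in electronic energy, in the gas phase, at ωB97M-V/def2-TZVP//B3LYP-D3(BJ)/def2-SVP. The calculation arrives at a barrier of 25.8 kcal/mol in electronic energy above the reactant at its lowest located minimum at ωB97M-V/def2-TZVP//B3LYP-D3(BJ)/def2-SVP in the gas phase. Concerning the climb to the saddle point, the blind forecast of 26.0 kcal/mol for the barrier in electronic energy above the reactant at its lowest located minimum at ωB97M-V/def2-TZVP//B3LYP-D3(BJ)/def2-SVP in the gas phase was 0.2 kcal/mol too high, which counts as a hit.

The first correction brings a barrier of 26.6 kcal/mol in electronic energy with zero-point energy above the reactant at its lowest located minimum at ωB97M-V/def2-TZVP//B3LYP-D3(BJ)/def2-SVP in the gas phase. Next in the series comes a barrier of 25.2 kcal/mol in enthalpy above the reactant at its lowest located minimum at ωB97M-V/def2-TZVP//B3LYP-D3(BJ)/def2-SVP in the gas phase. The step to thermal corrections with entropy gives a barrier of 29.7 kcal/mol in free energy (harmonic, 1 atm) above the reactant at its lowest located minimum at ωB97M-V/def2-TZVP//B3LYP-D3(BJ)/def2-SVP in the gas phase. Going from electronic energy to free energy (harmonic, 1 atm) at B3LYP-D3(BJ)/def2-SVP in the gas phase raises the barrier, counted from the reactant at its lowest located minimum, by 3.9 kcal/mol. A separate treatment of the soft vibrations yields a barrier of 28.7 kcal/mol in free energy (low modes after Grimme, 1 atm) above the reactant at its lowest located minimum at ωB97M-V/def2-TZVP//B3LYP-D3(BJ)/def2-SVP in the gas phase.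

A standard state fixes the reference concentration of each dissolved species for which a free energy is quoted, where a gas is referred to a fixed pressure. On that reference the calculation has a barrier of 29.7 kcal/mol in free energy (harmonic, 1 M) above the reactant at its lowest located minimum at ωB97M-V/def2-TZVP//B3LYP-D3(BJ)/def2-SVP in the gas phase, and with the soft vibrations treated separately a barrier of 28.7 kcal/mol in free energy (low modes after Grimme, 1 M) above the reactant at its lowest located minimum at ωB97M-V/def2-TZVP//B3LYP-D3(BJ)/def2-SVP in the gas phase.

The step as a whole has a reaction energy in electronic energy between the separate, relaxed molecules of the two sides at ωB97M-V/def2-TZVP//B3LYP-D3(BJ)/def2-SVP in the gas phase that comes to -37.1 kcal/mol. The blind forecast of -37.0 kcal/mol for the reaction energy in electronic energy between the separate, relaxed molecules of the two sides at ωB97M-V/def2-TZVP//B3LYP-D3(BJ)/def2-SVP in the gas phase was 0.1 kcal/mol too high, which counts as a hit.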